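Which bonds have to be made and broken, and between which labelled atoms, in `[N-:3]=[N+:8]=[O:4].CC/[CH:1]=[CH:9]/C>>CC[C@H:1]1[O:4][N:8]=[N:3][C@@H:9]1C`?

As drawn, from left to right, this step is a 1,3-dipolar cycloaddition of nitrous oxide to an alkene. O4-C1 and N3-C9 are the two new bonds on the product side. No pair of atoms bonded on the left stands apart on the right: O4-N8 drops to a single bond, and C1-C9 drops to a single bond.

What are the two molecules on the left? One is nitrous oxide, a chain of three atoms, N3, N8 and O4, with a formal negative charge on N3 and a formal positive charge on N8. The other is a trans alkene of five carbons, its double bond joining C1 and C9.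

What sits at the reacting atoms? C1 carries an ethyl group and one hydrogen, C9 a methyl group and one hydrogen. O4 and N3 are the end atoms of the chain.

What stands on the right? One molecule, a five-membered ring running C1, O4, N8, N3, C9, with a double bond between N8 and N3 and no formal charges. C1 and C9 are stereocentres, each with its configuration drawn.

The geometries come from B3LYP-D3(BJ)/def2-SVP and stay the same at both levels; each reaction energy is taken between the separate, relaxed molecules of the two sides; the comparison is of electronic energies in the gas phase. This step's reaction energy reads -5.4 kcal/mol at B3LYP/def2-SVP and -10.1 kcal/mol at B3LYP-D3(BJ)/def2-SVP, a shift of -4.7 kcal/mol. In this class, with 284 steps counted, the median shift is -5.0 kcal/mol and eight of ten fall between -6.1 kcal/mol and -4.0 kcal/mol; this step is among those counted and lies inside that span. Given a further step of the class, the estimate of the reaction energy at B3LYP-D3(BJ)/def2-SVP is the value at B3LYP/def2-SVP less 5.0 kcal/mol, with a margin of 1.1 kcal/mol, that span's farthest reach from its median; the margin tells how well the one level can stand in for the other in this class, not how accurate either is. On this step: -5.4 kcal/mol less 5.0 kcal/mol gives -10.4 kcal/mol; the value computed at B3LYP-D3(BJ)/def2-SVP is -10.1 kcal/mol, a gap of 0.3 kcal/mol, inside the margin; without the median shift the two values lie 4.7 kcal/mol apart.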